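`Cc1ccc([C:4]#[N+:7][CH-:5][CH:6]=[C:1](C)[CH3:2])cc1>>Cc1ccc(/[CH:4]=[N:7]/[CH:5]=[CH:6]\[C:1](C)=[CH2:2])cc1`

`C[C:1]([CH3:2])=[CH:6][CH-:5][N+:7]#[C:4]C#N>>C[C:1](=[CH2:2])/[CH:6]=[CH:5]\[N:7]=[CH:4]\C#N`

The two reactions shown share their class: either one, taken from left to right as drawn, is a [1,6] shift of hydrogen from a methyl group, cis to the dipole on the far carbon of the vinyl group, to the nitrile carbon of a C-vinyl nitrile ylide, giving a 2-azatriene.

Same in both reactions: one chain, with C4 bonded to N7, N7 to C5, C5 to C6, C6 to C1, and C1 carrying C2 plus a second methyl group. Left-hand side of each: the ylide. C4 is the nitrile carbon, triply bonded to N7; N7 carries the positive charge and C5 the negative one; C6 and C1 are doubly bonded; C2 is a methyl carbon holding H2. Right-hand side of each: the uncharged azatriene. H2-C4 forms and H2-C2 breaks, leaving C2 as a methylene end. C2-C1 rises to a double bond, C6-C5 rises to a double bond, and C1-C6 drops to a single bond. The carbon-nitrogen triple bond at the nitrile carbon is a double bond on the right. Now the one changed group. The 4-methylphenyl member has a 4-methylphenyl group on C4, attached through a ring carbon, with its methyl group on the opposite ring carbon. The cyano member has a cyano group on C4, attached through its carbon. On both sides, the group stands directly on C4, an atom whose bonds change, at the opposite end of the chain from C2.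

Reaction energies are ranked with their signs, the more negative being the lower, and not ranked at 1.0 kcal/mol or less apart; what is compared throughout is the reaction energy at B3LYP-D3(BJ)/def2-SVP in the gas phase; right-hand side less left-hand side, taken between the reactant and the product, each at its lowest located minimum: that is either member's reaction energy; structures are not part of the comparison: reactants and products are those of B3LYP-D3(BJ)/def2-SVP, and so are the harmonic frequencies; the zero-point-corrected energy of a molecule is its electronic energy together with what its harmonic vibrations hold at absolute zero.

In electronic energy the reaction energy of the 4-methylphenyl member is -24.8 kcal/mol and that of the cyano member -21.4 kcal/mol: the 4-methylphenyl member is lower in reaction energy by 3.4 kcal/mol.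

For the reaction energy in the zero-point-corrected energy the calculation returns -23.5 kcal/mol for the 4-methylphenyl member and -20.5 kcal/mol for the cyano member; the two differ by 3.0 kcal/mol, with the 4-methylphenyl member the lower.

Subtracting the 4-methylphenyl member's reaction energy from the cyano member's gives the energy of a formal exchange: the cyano member's reaction forwards, the 4-methylphenyl member's backwards.

The shifts from electronic energy to the zero-point-corrected energy are +1.3 kcal/mol (the 4-methylphenyl member) and +0.9 kcal/mol (the cyano member); that takes the difference from +3.4 kcal/mol to +3.0 kcal/mol: a change of 0.4 kcal/mol.

For 123 counted pairs from 113 reactions of the class, by size, reaction energies shift by 1.0 kcal/mol in the median and differences change by 0.2 kcal/mol; eight in ten differences change by no more than 0.3 kcal/mol; a lower member is named in electronic energy in 88 pairs; in the zero-point-corrected energy that member stays lower in 85, gives way in none, and the call is too close in 3; this pair is one of the pairs counted for the class.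

For a pair of the class that was not counted, no correction is applied: the difference in electronic energy is taken over in the zero-point-corrected energy, and eight times out of ten that misses by 0.3 kcal/mol or less; in 85 of the 88 ranked pairs the lower member stays the same; one reaction energy alone shifts by 1.0 kcal/mol in the median, at least double the 0.2 kcal/mol of a difference; the 0.3 kcal/mol reflects how the differences scatter, not how accurate the harmonic treatment is.

This pair's own difference changes by 0.4 kcal/mol between the two settings, outside the rule's 0.3 kcal/mol; and the 4-methylphenyl member keeps the lower reaction energy from electronic energy to the zero-point-corrected energy.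

How often such an estimate holds was counted on some computed cases of the class; for further cases it may hold less often.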